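Notes to self on the carboxyl shift in `C=C(C)CN(C)C(=O)O`, going to `CN1C[C@]1(C)CC(=O)O`. Full labelled reaction: `C[C:2](C[N:6](C)[C:4](=O)O)=[CH2:9]>>C[C@:2]1([CH2:9][C:4](=O)O)C[N:6]1C`.

What the drawing shows. N6 carries three things: a methyl group, the carboxyl carbon C4 (which has its carbonyl oxygen and its hydroxyl group), and a methylene group that links it to C2. C2 is the inner alkene carbon; it bears a methyl group and is double-bonded to the terminal methylene C9. In the product N6, the linking methylene and C2 make a three-membered ring, C2 has four carbon or nitrogen neighbours, and the carboxyl group hangs on C9. So the bookkeeping is this. C4-C9 forms. N6-C2 forms. N6-C4 breaks. C2-C9 drops to a single bond. The reacting atoms N6, C4, C9 and C2 form a ring of four atoms at the transition state.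

What one would expect from the structures alone. The forecaster reasoned that the lone pair on N6 is tied up with the carbonyl group, so that it should attack the alkene poorly. It also thought that the alkene has nothing to activate it and that the product ring should be costly to build. The forecaster judged that cutting the bond between nitrogen and the carboxyl carbon with no outside helper would be expensive, and it expected a barrier above the usual pericyclic range. On sequence, the forecaster argued that N6 must give up its acyl group to get its lone pair back, so the N6-C4 break should come before the C4-C9 bond. The forecaster pictured two stages: acyl detachment should come in the opening stage, and the carbon-carbon bond should be made afterwards. The forecaster assumed an unfavourable reaction energy, so the transition state should be late.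

Now along the path. Conventions, once: barriers are counted from the minimum at the reactant end of the path; unless something else is named they are given in electronic energy, in the gas phase, at B3LYP-D3(BJ)/def2-SVP; bond orders are Wiberg bond orders in the IAO basis and charges are IAO charges.

Start of the stretch: look at how far apart C4 and C9 stand, and at the state of the nitrogen-carboxyl bond. 1% into the stretch of the path in which the bonds change, the electronic energy at B3LYP-D3(BJ)/def2-SVP in the gas phase stands at 24.6 kcal/mol above the minimum at the reactant end of the path; C4-C9 is 2.75 Å long (bond order 0.01), N6-C2 is 2.29 Å long (0.03), N6-C4 is 1.40 Å long (1.03).

Next thing to check is the top of the path and the three bonds there. 51% into that stretch the energy stands at 71.8 kcal/mol; C4-C9 is 1.81 Å long (bond order 0.59), N6-C2 is 1.88 Å long (0.43), N6-C4 is 1.55 Å long (0.78). Written as a barrier, the calculation gives a barrier in electronic energy above the minimum at the reactant end of the path at B3LYP-D3(BJ)/def2-SVP in the gas phase that comes to 71.8 kcal/mol. The single-point refinement on the same geometry yields a barrier in electronic energy above the minimum at the reactant end of the path at ωB97M-V/def2-TZVP//B3LYP-D3(BJ)/def2-SVP in the gas phase that comes to 70.5 kcal/mol. On the height, the blind forecast of 45.0 kcal/mol for the barrier in electronic energy above the minimum at the reactant end of the path at B3LYP-D3(BJ)/def2-SVP in the gas phase lies 26.8 kcal/mol under the calculated value.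

Where does the saddle point lie? The blind forecast that the transition state would be late does not hold: judged by how far the bond changes have come, the transition state is central.

Which of the two bonds at C4 moves when? At the midpoints of the changes, C4-C9 reaches half of its change at 47% of the stretch of the path in which the bonds change, and N6-C4 reaches half of its change at 66% of that stretch. The sequence: the blind forecast that N6-C4 would change before C4-C9 along the path does not hold: along the path C4-C9 changes before N6-C4. For the ring-closing bond I only note that N6-C2 reaches half of its change at 53% of the stretch of the path in which the bonds change.

And the number of stages: the blind forecast that the path would run in two stages does not hold: along the path the bonds change in one stage.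

Finally the end of the stretch, where the thing to look at is what remains between N6 and C4 once the carboxyl group is attached to C9. 100% into the stretch of the path in which the bonds change, the electronic energy at B3LYP-D3(BJ)/def2-SVP in the gas phase stands at 39.9 kcal/mol above the minimum at the reactant end of the path; C4-C9 is 1.53 Å long (bond order 0.94), N6-C2 is 1.46 Å long (0.93), N6-C4 is 2.13 Å long (0.14).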